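Note to self on the nitrile oxide plus vinyl sulfide case. The forecaster could see the two drawn molecules, the labelled product, the list of bonds that change, and the level and medium that were asked for. It could see no energy, no length and no bond order from the calculation.

What the drawings say: partner A is `[O-:3][N+:9]#[C:8]c1ccccc1F`, which bears O3, C8 and N9, and partner B is `[CH2:6]=[CH:1]SC`, which bears C1 and C6. The whole reaction is `Fc1ccccc1[C:8]#[N+:9][O-:3].CS[CH:1]=[CH2:6]>>CS[C@@H:1]1[C:8](c2ccccc2F)=[N:9][O:3][CH2:6]1`. C8-C1 forms and O3-C6 forms, and the product carries a ring of five atoms with the methylthio group on C1, next to C8. C6 is the methylene end of the alkene. At the saddle point the reacting atoms make a ring of five atoms as well.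

Now the forecast. The forecaster reasoned that in a cycloaddition of this type the bond to the dipole carbon would run ahead of the bond to oxygen. It therefore expected the carbon-carbon contact at the transition state to be the shorter of the two, and it expected the oxygen-carbon contact to be still long. On the energy side, the forecaster thought that the sulfur substituent would make the alkene a good partner. The forecaster judged the aryl nitrile oxide to be a fairly unreactive dipole, probably wrongly, since unhindered aryl nitrile oxides are reactive dipoles that are usually made in situ. It also expected the loss of translational and rotational entropy on bringing two molecules together to add to the free-energy barrier. On the position, the forecaster reasoned that the forming bonds would still be long and that the dipole would be only slightly bent, so it guessed an early transition state.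

On to the optimised saddle point, geometry first. The carbon-carbon contact comes out as C8-C1 at 2.21 Å at the transition state. The forecast of 2.22 Å for C8-C1 came out 0.01 Å too long, which counts as a hit. The other new contact is O3-C6 at 2.23 Å. For this second distance, the forecast of 2.50 Å for O3-C6 came out 0.27 Å too long. For reference, the closed ring has C8-C1 at 1.52 Å at the product end of the path and O3-C6 at 1.44 Å.

Next question: how far have the bonds come at that point? Convention for my own later reading: bond orders are Wiberg bond orders in the IAO basis and charges are IAO charges, at B3LYP-D3(BJ)/def2-SVP. In the calculation, C8-C1 has covered 32% of the way to its product bond order at the transition state, and O3-C6 has covered 28% of the way to its product bond order. As for where the saddle point lies on the path, the blind forecast that the transition state would be early holds: this is an early transition state.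

Last question: how high is it? Convention again: barriers are counted from the separated molecules; unless something else is named they are given in free energy (low modes after Grimme, 1 M), in the gas phase, at ωB97M-V/def2-TZVP//B3LYP-D3(BJ)/def2-SVP. The bare electronic climb is a barrier of 11.6 kcal/mol in electronic energy above the separated molecules at B3LYP-D3(BJ)/def2-SVP in the gas phase. The quantity that was asked for is a barrier of 28.4 kcal/mol in free energy (low modes after Grimme, 1 M) above the separated molecules at ωB97M-V/def2-TZVP//B3LYP-D3(BJ)/def2-SVP in the gas phase. Against that number, the blind forecast of 23.0 kcal/mol for the barrier in free energy (low modes after Grimme, 1 M) above the separated molecules at ωB97M-V/def2-TZVP//B3LYP-D3(BJ)/def2-SVP in the gas phase came out 5.4 kcal/mol too low.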